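`COC(=O)[C:8](C)=[N+:9]=[N-:7].CC(=O)OCC[C:6]#[CH:5]`

Five atoms make up the ring in which the bonds change: C8, N9 and N7 from the diazo end of `COC(=O)C(C)=[N+]=[N-]`, then C6 and C5 from the triple bond of `C#CCCOC(C)=O`. The whole step for the acetoxymethyl member, as drawn: `COC(=O)[C:8](C)=[N+:9]=[N-:7].CC(=O)OCC[C:6]#[CH:5]>>COC(=O)[C@:8]1(C)[N:9]=[N:7][CH:5]=[C:6]1CCOC(C)=O`. Two bonds form, C8-C6 and N7-C5, and the ring closes to `COC(=O)[C@:8]1(C)[N:9]=[N:7][CH:5]=[C:6]1CCOC(C)=O`. C8-N9 drops to a single bond, and C5-C6 drops from a triple to a double bond. The 3-pyridyl member keeps `COC(=O)[C:8](C)=[N+:9]=[N-:7]`, swaps the alkyne for `C#CCc1cccnc1` and ends at `COC(=O)[C@@:8]1(C)[N:9]=[N:7][CH:5]=[C:6]1Cc1cccnc1`. C8 carries its methyl group and its ester group in both members.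

Where does the swap sit? C6 takes on a new bond, and in both alkynes C6 carries a methylene group. That methylene carries the varied group: acetoxymethyl in one member, 3-pyridyl in the other. So the change stands further off, outside the ring and beyond the atom next to it.

Open questions for later me: how high is each barrier, how far has each new bond come at each transition state, and where does each step end?

One convention for everything below: unless something else is named, barriers are counted from the separated molecules and given in electronic energy, in the gas phase, at ωB97M-V/def2-TZVP//B3LYP-D3(BJ)/def2-SVP. Turning to the barrier, in the calculation from the acetoxymethyl member to the 3-pyridyl member the barrier in electronic energy above the separated molecules at ωB97M-V/def2-TZVP//B3LYP-D3(BJ)/def2-SVP in the gas phase goes down by 1.1 kcal/mol, from 17.5 kcal/mol to 16.4 kcal/mol.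

Now the two transition states, with a note on terms: the charges are IAO charges and the bond orders are of Wiberg's kind, in the IAO basis, at B3LYP-D3(BJ)/def2-SVP. C6 is the ring atom that carries the methylene. How far has C8-C6 come, then, against N7-C5? The optimised structures say that N7-C5 and C8-C6 are about equally far along at the transition state of the acetoxymethyl member. Turning to the other alkyne, C8-C6 and N7-C5 are about equally far along at the transition state of the 3-pyridyl member.

Where on the path do these saddle points lie? Computed, the transition state is early in both members. Set side by side, the two members are about the same in the share of its change in bond order that C8-C6 has made, the share of its change in bond order that N7-C5 has made, the charge on C8, the charge on N7, the charge on C6 and the charge on C5, all at the transition state.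

Where does each step end? Each ends at its ring product, and the reaction energy in electronic energy between the separate, relaxed molecules of the two sides at ωB97M-V/def2-TZVP//B3LYP-D3(BJ)/def2-SVP in the gas phase for the acetoxymethyl member, -51.5 kcal/mol, and that for the 3-pyridyl member, -52.1 kcal/mol, are about the same.

One more look at the barriers, now at the level used for the geometries: the barrier in electronic energy above the separated molecules at B3LYP-D3(BJ)/def2-SVP in the gas phase for the acetoxymethyl member, 12.0 kcal/mol, is higher than that for the 3-pyridyl member, 10.8 kcal/mol.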